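`C[C:7](=[CH2:1])[N-:5][N+:3]#[C:6]c1cccc(F)c1>>C[C:7]1=[N:5][N:3]=[C:6](c2cccc(F)c2)[CH2:1]1`

`CCC[C:6]#[N+:3][N-:5][C:7](C)=[CH2:1]>>CCC[C:6]1=[N:3][N:5]=[C:7](C)[CH2:1]1`

Taken from left to right as drawn, each of the two reactions is a 1,5-electrocyclisation of an N-vinyl nitrile imine.

The two structures differ in one group, the one on C6: the 3-fluorophenyl member carries a 3-fluorophenyl ring there, the propyl member a straight propyl chain. On the left-hand side of both stands an open chain. C6 is triple-bonded to N3, N3 bears a plus charge and is bonded to N5, N5 bears a minus charge and is bonded to C7, and C7 carries a methyl group and a double bond to the methylene end C1. The right-hand side of both is a five-membered ring with no formal charges. The new bond is C6-C1, and it closes the ring. C7-C1 drops to a single bond, N5-C7 rises to a double bond, and the triple bond C6-N3 is gone, with a double bond between those two atoms on the right. On both sides the changed group stands directly on C6, an atom whose bonds change: at the end of the chain on the left, on a ring carbon on the right. The fluorine of the 3-fluorophenyl member lies further off, on its own benzene ring, meta to the carbon bound to C6.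

Which member has the lower, that is the more negative, reaction energy is said only for differences above 1.0 kcal/mol; right-hand side less left-hand side, taken between the reactant and the product, each at its lowest located minimum: that is either member's reaction energy; the four numbers rest on the structures optimised at B3LYP-D3(BJ)/def2-SVP, on which the harmonic frequencies are computed at the same level; what is compared throughout is the reaction energy at B3LYP-D3(BJ)/def2-SVP in the gas phase; in the free energies the temperature is 298.15 K and each molecule is an ideal gas at 1 atm.

For the reaction energy in electronic energy the calculation returns -40.7 kcal/mol for the 3-fluorophenyl member and -38.9 kcal/mol for the propyl member; the difference comes to 1.8 kcal/mol, and the lower value belongs to the 3-fluorophenyl member.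

The reaction energies in free energy are -37.1 kcal/mol (the 3-fluorophenyl member) and -36.4 kcal/mol (the propyl member); neither is named as the lower, since 0.7 kcal/mol is too close to call.

The propyl member's reaction energy less the 3-fluorophenyl member's equals the energy of an exchange on paper, in which the propyl member's reaction runs forwards and the 3-fluorophenyl member's backwards.

The step from electronic energy to free energy changes the reaction energy of the 3-fluorophenyl member by +3.6 kcal/mol and that of the propyl member by +2.5 kcal/mol; with its sign, the difference is +1.8 kcal/mol before and +0.7 kcal/mol after the change, 1.1 kcal/mol apart.

For this class the count runs over 86 pairs, which draw on 59 reactions: this change of the kind of energy shifts a reaction energy by 3.6 kcal/mol and the difference within a pair by 0.3 kcal/mol, median sizes; in eight pairs out of ten the difference changes by at most 0.7 kcal/mol; of 54 pairs with a lower member in electronic energy, that member is still the lower in free energy in 49, the other one in none, and the call is too close in 5; this pair is one of the pairs counted for the class.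

If a further pair from the class is to be judged, no correction is applied: the difference in electronic energy is taken over in free energy, and eight times out of ten that misses by 0.7 kcal/mol or less; in 49 of the 54 ranked pairs the lower member stays the same; single reaction energies are shifted at least twice as much, 3.6 kcal/mol against 0.3 kcal/mol in the median; what is measured is the change of the kind of energy, not the error of the harmonic treatment.

In this pair the difference changes by 1.1 kcal/mol, outside the rule's 0.7 kcal/mol; the 3-fluorophenyl member lies lower in electronic energy, while in free energy no lower member can be named.

How often such an estimate holds was counted on some computed cases of the class; for further cases it may hold less often.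

With the geometries unchanged, a better level, ωB97M-V/def2-TZVP, gives electronic reaction energies of -52.2 kcal/mol for the 3-fluorophenyl member and -49.5 kcal/mol for the propyl member.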